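Bonds to make and break, by atom label, with the reaction as drawn: `FC(F)C[C:8]#[CH:7].C[S:2][OH:4]>>C[S@@:2](/[CH:7]=[CH:8]/CC(F)F)=[O:4]`. The step drawn here, read from left to right, is a syn addition of a sulfenic acid to an alkyne over five centres, giving the vinyl sulfoxide. C8-H4 forms, C7-S2 forms, O4-H4 breaks: H4 passes from O4 to C8. Left side, two molecules. The alkyne is terminal, with its own hydrogen on C7 and a difluoroethyl chain on C8, that is, a methylene joined to a carbon with two fluorines. The sulfenic acid has a methyl group on S2, and a single bond joins S2 to O4, which holds H4. Right side, one molecule, the vinyl sulfoxide: S2 bears the methyl group, O4 and C7, with the sulfur-oxygen bond drawn double. C8-C7, a triple bond in the alkyne, is a double bond here. Across it, S2 and the chain are drawn trans, with H4 on the side of S2. S2 is drawn as a stereocentre of one defined configuration. The comparison is of electronic energies in the gas phase; the two levels differ in how the energy is computed, not in the structures: the geometries are those of B3LYP-D3(BJ)/def2-SVP; reaction energies are differences between the separate, relaxed molecules of the two sides. This step's reaction energy is -26.3 kcal/mol at B3LYP-D3(BJ)/def2-SVP and -32.3 kcal/mol at B3LYP-D3(BJ)/def2-TZVP; that is a shift of -6.0 kcal/mol. Over 339 counted steps of this class, the same change of level shifts the reaction energy by -6.0 kcal/mol in the median, by -6.6 kcal/mol to -4.5 kcal/mol in eight of ten; this step, one of those counted, lies inside that span. Given a further step of the class, the class's rule gives that step's reaction energy at B3LYP-D3(BJ)/def2-TZVP as the one at B3LYP-D3(BJ)/def2-SVP less 6.0 kcal/mol, with a margin of 1.5 kcal/mol, as far as that span reaches from the median; it is the shift's spread that the margin measures: how near either level comes to the true value is another matter. On this step -26.3 kcal/mol less 6.0 kcal/mol gives -32.3 kcal/mol, which is the value computed at B3LYP-D3(BJ)/def2-TZVP to the tenth; the rule aside, 6.0 kcal/mol separates the value at B3LYP-D3(BJ)/def2-SVP from the value at B3LYP-D3(BJ)/def2-TZVP.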